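Look at the cation `C[Si](C)(C)[C:7](C(=[OH+])[CH:5]=[CH2:6])=[CH2:1]` and read it the way you read any structure on the board. C7 carries the trimethylsilyl group, and a double bond joins it to the methylene end C1. C7 is also bonded to the central carbon, which holds the protonated oxygen, and the formal positive charge stands on that oxygen. Go to the other side of the central carbon and you find C5, which bears one hydrogen and has a double bond to the methylene end C6. So two vinyl arms flank one carbon, and one of those arms carries the silyl group.

Now turn to the product, `C[Si](C)(C)[C:7]1=C(O)[CH+:5][CH2:6][CH2:1]1`. Count its ring: five atoms, all of them carbon, with the hydroxyl group on one of them. What must change to get there? C6-C1 forms, and that closes the ring. C6-C5 drops to a single bond. C7-C1 drops to a single bond as well. Nothing breaks, so you are counting one new bond and none lost. And the charge? As drawn, it has moved from the oxygen to C5, while the central carbon now has a double bond to C7, and its bond to the oxygen has dropped to a single bond.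

That leaves three things open. How high is the barrier to closing this ring? Where on the path does the transition state lie? And how many stages does the path have?

To walk the path, you need two conventions. Energies are given in electronic energy at B3LYP-D3(BJ)/def2-SVP in the gas phase, unless something else is named, and a barrier is counted from the minimum at the reactant end of the path. Also, by bond order is meant the Wiberg bond order in the IAO basis, by charge the IAO charge.

Now look at the gap between the two methylene ends, the pair of carbons that has to end up bonded. At 1% of the stretch of the path in which the bonds change the electronic energy at B3LYP-D3(BJ)/def2-SVP in the gas phase is 5.1 kcal/mol above the minimum at the reactant end of the path, with C6-C1 at 2.66 Å (bond order 0.09).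

Go on along the path and keep your eye on that same pair of carbons. At 51% of that stretch the energy is 14.6 kcal/mol, with C6-C1 at 2.13 Å (bond order 0.41).

So how high is the climb? The calculation finds a barrier in electronic energy above the minimum at the reactant end of the path at B3LYP-D3(BJ)/def2-SVP in the gas phase that comes to 14.6 kcal/mol. Right beside it stands a barrier in electronic energy above the minimum at the reactant end of the path at ωB97M-V/def2-TZVP//B3LYP-D3(BJ)/def2-SVP in the gas phase that comes to 14.8 kcal/mol.

Where, then, is the transition state? The transition state comes at 52% of the stretch of the path in which the bonds change, and judged by how far the bond changes have come, the transition state is central. What about the new bond itself, the one that closes the ring? C6-C1 reaches half of its change at 58% of the stretch of the path in which the bonds change.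

And the number of stages, our remaining question? The path runs in one stage.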